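`C1CC([N+:3]([CH-:9][CH:2]=[CH2:8])=[CH2:1])C1`

Groups first: the cyclobutyl group sits on N3, and N3 is the neighbour of the reacting carbon C1, in `C1CC([N+:3]([CH-:9][CH:2]=[CH2:8])=[CH2:1])C1>>C1CC([N:3]2[CH:9]=[CH:2][CH2:8][CH2:1]2)C1`.

As drawn, from left to right, this step is a 1,5-electrocyclisation of a C-vinyl azomethine ylide.

On the reactant side, N3 carries the positive formal charge and a double bond to C1, a methylene end with two hydrogens. N3 is also bonded to C9, which carries the negative formal charge and one hydrogen. C9 is joined to C2, and C2 is double-bonded to C8, the other methylene end. The product is a neutral molecule with a five-membered ring of one nitrogen and four carbons, and the cyclobutyl group stands on that nitrogen. The one new bond is C1-C8, between the two methylene ends. No bond is gone outright. N3-C1 drops to a single bond, C2-C8 drops to a single bond, and C9-C2 rises to a double bond. Neither N3 nor C9 has a formal charge on the product side.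

The energies are electronic, in the gas phase; each reaction energy is taken between the reactant and the product, each at its lowest located minimum; one set of geometries, optimised at B3LYP-D3(BJ)/def2-SVP, serves both levels.

This step's reaction energy reads -41.7 kcal/mol at M06-2X/def2-TZVP and -45.0 kcal/mol at ωB97M-V/def2-TZVP: a shift of -3.3 kcal/mol.

Within the class, over 124 counted steps, the shift has a median of -3.5 kcal/mol, eight of ten from -4.4 kcal/mol to -2.1 kcal/mol; this step is among those counted and lies inside that span.

For a further step in this class, the reaction energy at ωB97M-V/def2-TZVP is estimated as the one at M06-2X/def2-TZVP less 3.5 kcal/mol, allowing 1.4 kcal/mol (how far that span reaches from its median); such a margin covers the move from one level to the other and says nothing of the error left at the second.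

This step by the rule: -41.7 kcal/mol less 3.5 kcal/mol comes to -45.2 kcal/mol, against -45.0 kcal/mol at ωB97M-V/def2-TZVP, 0.2 kcal/mol away, inside the margin.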